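`C[C:8](=[CH2:6])[C:7](F)=[CH2:1].FC(F)(F)[CH:9]=[O:4]>>C[C:8]1=[C:7](F)[CH2:1][O:4][C@H:9](C(F)(F)F)[CH2:6]1`

`C[C:8](=[CH2:6])[C:7](F)=[CH2:1].C[CH:9]=[O:4]>>C[C:8]1=[C:7](F)[CH2:1][O:4][C@H:9](C)[CH2:6]1`

Each of the two reactions drawn here, read from left to right, is a hetero-Diels-Alder reaction of a diene with a heterodienophile.

One group separates the two drawings: the aldehyde carbon C9 carries a trifluoromethyl group in the trifluoromethyl member and a methyl group in the methyl member. Everything else in the starting materials is shared. The diene is the same molecule in both, a four-carbon chain running C1, C7, C8, C6, with double bonds at C7-C1 and C6-C8, a fluorine on C7 and a methyl group on C8. Its partner is an aldehyde: trifluoroacetaldehyde in the trifluoromethyl member, acetaldehyde in the methyl member, each with a carbon-oxygen double bond C9-O4 and one hydrogen on C9. Two new bonds form: C6-C9 joins one methylene end of the diene to the aldehyde carbon, and C1-O4 joins the other methylene end to the aldehyde oxygen. No bond breaks outright. C9-O4 drops to a single bond, as do C7-C1 and C6-C8, and C8-C7 rises to a double bond. The changed group sits directly on C9, one of the atoms that gains a new bond. Each product is a six-membered ring of five carbons and one oxygen, running O4, C1, C7, C8, C6, C9, with its one double bond at C8-C7. C9 is a new stereocentre, drawn as a single configuration.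

The numbers compared are barriers at B3LYP-D3(BJ)/def2-SVP in the gas phase; gaps of 1.0 kcal/mol or less are left uncalled; one set of geometries, from B3LYP-D3(BJ)/def2-SVP, serves both kinds of energy, and the harmonic frequencies come from there too; for either member a barrier is the height above the separated molecules; the free energies are for 298.15 K, each molecule taken as an ideal gas at 1 atm; from two separated molecules a barrier in free energy also counts the free motion that is lost when the two move as one at the saddle point, which the electronic energy leaves out. The barriers in electronic energy are 11.3 kcal/mol for the trifluoromethyl member and 23.1 kcal/mol for the methyl member: the two lie 11.8 kcal/mol apart, and the trifluoromethyl member has the lower barrier. In free energy the barrier is 26.1 kcal/mol for the trifluoromethyl member and 37.6 kcal/mol for the methyl member; the trifluoromethyl member's is the lower by 11.5 kcal/mol. With the change of the kind of energy the trifluoromethyl member's barrier moves by +14.8 kcal/mol and the methyl member's by +14.5 kcal/mol: the gap (the methyl member's barrier less the trifluoromethyl member's) goes from +11.8 kcal/mol to +11.5 kcal/mol and so moves by 0.3 kcal/mol. For the 509 pairs counted in this class, which 516 reactions make up, a gap moves by 0.4 kcal/mol in the median where a barrier moves by 15.2 kcal/mol (sizes alone), and by 0.7 kcal/mol or less in eight pairs of ten; of the 357 pairs whose gap is called in electronic energy, the order in free energy is the same in 325, the reverse in none and too close to call in 32; the count takes in this pair too. As for a further pair of this class, the gap in free energy is usually found within 0.7 kcal/mol of the gap in electronic energy; a barrier by itself moves by 15.2 kcal/mol in the median, at least twice as far as a gap (0.4 kcal/mol); these numbers leave aside how near the harmonic treatment comes to the truth. The gap of this pair moves by 0.3 kcal/mol, which lies within the 0.7 kcal/mol that covers eight cases of ten; the order of the two holds, with the trifluoromethyl member the lower in electronic energy as in free energy.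

How often such an estimate holds was counted on some computed cases of the class; for further cases it may hold less often.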